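How high is the barrier in this step: `C[C@@H]1OCC(=O)N(C[CH:4]=[CH2:7])c2c1cc(-c1ccc(C#N)[nH]1)c[c:3]2>>C[C@@H]1OCC(=O)N2C[CH:4][CH2:7][c:3]3cc(-c4ccc(C#N)[nH]4)cc1c32`? Before any energy, a sceptic wants to know what the drawn structures demand. In the reactant, C3 is a carbon of the benzene ring that carries an open valence and no hydrogen. The ring carbon next to C3 holds the amide nitrogen, and that nitrogen bears the allyl group, whose double bond joins C4 to the terminal carbon C7. A pyrrole ring with a cyano group sits on the same benzene ring. The drawing asks for one new bond, C7-C3, and shows none breaking. C7-C4 becomes a single bond, and in the product the open valence stands on C4. The change drawn is an attack of an aryl radical on an allyl group that makes a six-membered ring.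

What has to be known next? How far apart are C7 and C3 in the transition structure, and how long is the double bond there? The saddle point shows C7-C3 of length 2.32 Å at the transition state and C7-C4 at 1.35 Å at the transition state. A lone length needs its neighbours on each side. The reactant shows C7-C4 of length 1.32 Å at the reactant end of the path. The product shows C7-C4 measuring 1.49 Å at the path's end and C7-C3 at 1.51 Å in the path's last minimum.

Now the energy question can be put. For the numbers that answer it, gas-phase electronic energy is meant, measured from the minimum at the start of the path. The geometries and energies were taken from OrbMol v2, which is a neural network potential. The ring closure has a 4.7 kcal/mol barrier. And where does the step finish? The step closes with a -40.1 kcal/mol reaction energy, between the two end minima. The barrier rests on one starting conformer. The potential stands in for ωB97M-V with def2-TZVPD.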